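Groups on the reacting atoms in `COC(=O)[C:7]1=[CH:6][C@H:4]2C[C@@H](c3ccoc3)[C@@H:8]1[O:2][C:9]2=O>>COC(=O)[C:7]1=[CH:8][C@H](c2ccoc2)C[CH:4]=[CH:6]1.O=[C:9]=[O:2]`, noted for later me: C7 carries the methyl ester group and has a double bond to C6, and C6 bears one hydrogen. C8 sits next to C7 and bears one hydrogen and O2. Its other neighbour is an unlabelled carbon that holds the furan ring, joined there through a ring carbon one atom away from the furan oxygen. C4 bears one hydrogen, sits next to C6, and holds C9. Its remaining neighbour is a methylene carbon, and that methylene links it to the furan-bearing carbon. C9 is a carbonyl carbon, with its double-bonded oxygen, O2 and C4 around it, so the short chain through O2 and C9 ties C8 to C4 across the ring. The carbon ring of the reactant counts six atoms. Now the change. C4-C9 breaks and C8-O2 breaks, which frees C9 with its two oxygens as carbon dioxide, and O2-C9 rises to a double bond in that small molecule. In the ring, C4-C6 rises to a double bond, C7-C8 rises to a double bond, and C6-C7 drops to a single bond, giving a ring diene in which C4, C6 and C8 each bear one hydrogen. For this reaction's class there is a card (a summary in numbers, counted over reactions of one class), made from 57 reactions that we computed ourselves; as drawn, each is a retro-Diels-Alder loss of carbon dioxide from the bicyclic adduct of a 2-pyrone and an alkene; they all start from the adduct of 2-pyrone, methyl 2-pyrone-3-carboxylate or methyl 2-pyrone-5-carboxylate, and a monosubstituted alkene. The level is ωB97M-V/def2-TZVP//B3LYP-D3(BJ)/def2-SVP in the gas phase, the energies are electronic, and a barrier counts from the minimum at the reactant end of the path. Half of the card's barriers lie under 38.5 kcal/mol, half over it; the middle eight tenths reach from 35.9 kcal/mol to 39.8 kcal/mol. The card checks itself: one member is left out and estimated by the median of the rest, and so each in turn; the mean miss is 1.1 kcal/mol, and 81% of the members are met within two kcal/mol. This reaction's own estimate, made without it, is 38.4 kcal/mol. The calculation on this reaction itself puts the barrier at 39.1 kcal/mol. That lies inside the span of the card's middle eight tenths. The estimate came out 0.7 kcal/mol too low, a miss smaller than the card's mean error of 1.1 kcal/mol. At the saddle point, in eight of ten of the card's reactions C4-C9 measures between 1.79 Å and 1.84 Å; the card's estimate is 1.83 Å, the calculated length 1.83 Å; in eight of ten of the card's reactions C8-O2 measures between 2.12 Å and 2.19 Å; the card's estimate is 2.14 Å, the calculated length 2.16 Å.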